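`C/[N:3]=[C:9](\C(F)(F)F)[O:5][c:6]1cccc(-c2ncco2)c1`

Start with the atoms around the reaction. N3 carries a methyl group and is double-bonded to C9. C9 carries a trifluoromethyl group and O5. O5 links C9 to C6, a carbon of a benzene ring, and that ring bears, meta to C6, a five-membered ring holding one nitrogen and one oxygen. As drawn, the reaction is `C/[N:3]=[C:9](\C(F)(F)F)[O:5][c:6]1cccc(-c2ncco2)c1>>C[N:3]([C:9](C(F)(F)F)=[O:5])[c:6]1cccc(-c2ncco2)c1`. As drawn, from left to right, this step is a Chapman rearrangement.

Set the two sides against each other. C6-N3 forms and C6-O5 breaks. O5-C9 rises to a double bond, and C9-N3 drops to a single bond. The methyl group stays on N3 and the trifluoromethyl group stays on C9.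

What has to be known next is the height of the saddle point on this path, and a sceptic asks at once whose height that is. The saddle point and the minima on both sides were optimised at B3LYP-D3(BJ)/def2-SVP in gas phase, and every other level here is a single point on those geometries. What does a different functional on the same basis set do to the barrier? What does a different basis set do to it? Unless the sentence names something else, read every energy as electronic energy at B3LYP-D3(BJ)/def2-SVP in the gas phase and every barrier as measured from the reactant at its lowest located minimum.

Each check below starts from the geometry's own level. The first check keeps the basis set and replaces the functional: going from B3LYP-D3(BJ)/def2-SVP to PBE0-D3(BJ)/def2-SVP//B3LYP-D3(BJ)/def2-SVP, in electronic energy in the gas phase, moves the barrier, counted from the reactant at its lowest located minimum, by 0.0 kcal/mol: the two values count as about the same. The second takes a different functional again on that basis set: going from B3LYP-D3(BJ)/def2-SVP to ωB97X-D/def2-SVP//B3LYP-D3(BJ)/def2-SVP, in electronic energy in the gas phase, raises the barrier, counted from the reactant at its lowest located minimum, by 1.9 kcal/mol. The third goes to the level with the other basis set: going from B3LYP-D3(BJ)/def2-SVP to ωB97X-D/6-311+G(d,p)//B3LYP-D3(BJ)/def2-SVP, in electronic energy in the gas phase, moves the barrier, counted from the reactant at its lowest located minimum, by 0.1 kcal/mol: the two values count as about the same.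

Those are differences, and a difference leaves the height itself open. How high is the saddle point at each level? The step faces a 43.7 kcal/mol barrier above the reactant at its lowest located minimum, in electronic energy at B3LYP-D3(BJ)/def2-SVP in the gas phase. The first single point brings a 43.7 kcal/mol barrier above the reactant at its lowest located minimum, in electronic energy at PBE0-D3(BJ)/def2-SVP//B3LYP-D3(BJ)/def2-SVP in the gas phase. The second brings a 45.6 kcal/mol barrier above the reactant at its lowest located minimum, in electronic energy at ωB97X-D/def2-SVP//B3LYP-D3(BJ)/def2-SVP in the gas phase. The third brings a 43.6 kcal/mol barrier above the reactant at its lowest located minimum, in electronic energy at ωB97X-D/6-311+G(d,p)//B3LYP-D3(BJ)/def2-SVP in the gas phase.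

One question remains open, and a barrier cannot answer it: where does the product lie relative to the reactant? The step shows a reaction energy that comes to -21.5 kcal/mol between the reactant and the product, each at its lowest located minimum, in electronic energy at B3LYP-D3(BJ)/def2-SVP in the gas phase. The first single point brings a reaction energy that comes to -22.3 kcal/mol between the reactant and the product, each at its lowest located minimum, in electronic energy at PBE0-D3(BJ)/def2-SVP//B3LYP-D3(BJ)/def2-SVP in the gas phase. The second brings a reaction energy that comes to -23.3 kcal/mol between the reactant and the product, each at its lowest located minimum, in electronic energy at ωB97X-D/def2-SVP//B3LYP-D3(BJ)/def2-SVP in the gas phase. The third brings a reaction energy that comes to -23.7 kcal/mol between the reactant and the product, each at its lowest located minimum, in electronic energy at ωB97X-D/6-311+G(d,p)//B3LYP-D3(BJ)/def2-SVP in the gas phase.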